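The bonds to make and break stand in the drawing `[BH3-:9][NH3+:7].[CH2:5]=[O:6]>>[BH2:9][NH2:7].[CH3:5][OH:6]`: H7-O6 and H9-C5 form, H7-N7 and B9-H9 break. As drawn, from left to right, this step is a transfer of two hydrogens from an amine borane to a carbonyl group. On the left, the amine borane has one boron, B9, and one nitrogen, N7, joined by a single bond, with three hydrogens on each; B9 carries the formal negative charge and N7 the formal positive one. Its partner is formaldehyde, whose carbon C5 holds two hydrogens and a double bond to O6. H9 passes from B9 to C5, and H7 passes from N7 to O6. The C5-O6 bond drops to a single bond. On the right stand two neutral molecules. One is methanol, with three hydrogens on C5, H9 among them, and the former H7 on O6. The other is the aminoborane, in which B9 and N7 each carry two hydrogens and the bond between them is drawn single. Electronic energies in the gas phase are used throughout; reaction energies are differences between the separate, relaxed molecules of the two sides; the two levels differ in how the energy is computed, not in the structures: the geometries are those of B3LYP-D3(BJ)/def2-SVP. This step's reaction energy reads -31.0 kcal/mol at M06-2X/def2-TZVP and -28.6 kcal/mol at ωB97M-V/def2-TZVP: a shift of +2.4 kcal/mol. Among the 296 steps counted for this class, the median shift is +2.3 kcal/mol, with eight of ten between +2.0 kcal/mol and +2.7 kcal/mol; this step, one of those counted, lies inside that span. On a further step of the class, the reaction energy at ωB97M-V/def2-TZVP is estimated as the one at M06-2X/def2-TZVP plus 2.3 kcal/mol, with a margin of 0.4 kcal/mol, that span's farthest reach from its median; it is the shift's spread that the margin measures: how near either level comes to the true value is another matter. Applied to this step, the rule turns -31.0 kcal/mol into -28.7 kcal/mol (plus 2.3 kcal/mol), against -28.6 kcal/mol at ωB97M-V/def2-TZVP; the difference, 0.1 kcal/mol, is inside the margin.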